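`CC[C@@:6]12O[C@@H:4]([CH:2]=[CH:5]1)[C:9](C(F)(F)F)=[C:1]2C(F)(F)F`

The two reactants differ in one group: C6 carries an ethyl group in `CC[C@:6]12[CH:5]=[CH:2][C@H:4](O1)[C:9](C(F)(F)F)=[C:1]2C(F)(F)F` and a 3-fluorophenyl group in `Fc1cccc([C@@:6]23[CH:5]=[CH:2][C@@H:4](O2)[C:9](C(F)(F)F)=[C:1]3C(F)(F)F)c1`. Nothing else in the structures differs. In both, C6 is joined to the bridging oxygen, to C5 and to C1, while C4 is joined to the same oxygen, to C2 and to C9 and bears a hydrogen. C1 and C9 each carry a trifluoromethyl group. Two bonds break in the same step, C6-C1 and C4-C9. The partner that leaves, `FC(F)(F)C#CC(F)(F)F`, is common to both members, and the ring left behind, `CC[c:6]1[cH:5][cH:2][cH:4]o1` for the ethyl member and `Fc1cccc(-[c:6]2[cH:5][cH:2][cH:4]o2)c1` for the 3-fluorophenyl member, keeps the group on C6. The varied group therefore sits directly on an atom that loses a bond.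

What does this one exchange do to the barrier? Does it reach only the bond at its own carbon, or also the bond at the other end of the bridge? And how does it bear on the energy of the whole step?

The level is ωB97M-V/def2-TZVP//B3LYP-D3(BJ)/def2-SVP in the gas phase and the energies are given in electronic energy, unless something else is named; a barrier is counted from the reactant at its lowest located minimum. In the calculation, going from the 3-fluorophenyl member to the ethyl member raises the barrier in electronic energy above the reactant at its lowest located minimum at ωB97M-V/def2-TZVP//B3LYP-D3(BJ)/def2-SVP in the gas phase by 1.9 kcal/mol, from 35.7 kcal/mol to 37.6 kcal/mol.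

Attention now goes to the transition state of each member. Bond orders are Wiberg bond orders in the IAO basis, at B3LYP-D3(BJ)/def2-SVP. The carbon that bears the varied group is the place to start, and C6-C1 is its breaking bond. The two members are about the same in the mean share of their change in bond order that the two breaking bonds have made and the share of its change in bond order that C6-C1 has made, all at the transition state. C4 is joined to C6 through the bridging oxygen, and C4-C9 is the bond to ask about next. Here the computed structures give a difference: the share of its change in bond order that C4-C9 has made at the transition state of the 3-fluorophenyl member, 54%, is smaller than that at the transition state of the ethyl member, 60%. For the place of the saddle point on the path, the transition state is late in both members.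

How evenly do the two bonds change? The calculation finds that the synchronicity at the transition state of the ethyl member, 0.94, is larger than that at the transition state of the 3-fluorophenyl member, 0.87.

Where does the step end? For the separated products, the reaction energy in electronic energy between the separate, relaxed molecules of the two sides at ωB97M-V/def2-TZVP//B3LYP-D3(BJ)/def2-SVP in the gas phase for the ethyl member, 27.0 kcal/mol, is higher than that for the 3-fluorophenyl member, 23.6 kcal/mol.

Last comes the pair of barriers from the geometry optimisations, where the barrier in electronic energy above the reactant at its lowest located minimum at B3LYP-D3(BJ)/def2-SVP in the gas phase for the ethyl member, 32.1 kcal/mol, is higher than that for the 3-fluorophenyl member, 28.6 kcal/mol.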